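The ring of atoms in which the bonds change holds five atoms at the saddle point, three from one molecule and two from the other, in this reaction: `N#Cc1ccc([N:2]=[N+:6]=[N-:4])cc1.C1[CH:7]=[CH:3]1>>N#Cc1ccc([N:2]2[N:6]=[N:4][C@@H:3]3C[C@H:7]23)cc1`.

The step drawn here, read from left to right, is a 1,3-dipolar cycloaddition of an azide to an alkene.

What are the two molecules? One is `N#Cc1ccc([N:2]=[N+:6]=[N-:4])cc1`, a benzene ring with two groups para to each other: a cyano group and an azide chain. The chain runs N2, N6, N4. N2 is joined to the benzene ring, N6 is the middle atom and bears the formal positive charge, and N4 is the free end and bears the formal negative charge. The other molecule is `[CH:3]1=[CH:7]C1`, cyclopropene, a three-membered carbon ring. C3 and C7 are its two alkene carbons, each bearing one hydrogen. The third ring atom is an unlabelled methylene carbon joined to both.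

Which atoms are joined? The two ends of the azide chain meet the two alkene carbons: N2 pairs with C7, and N4 pairs with C3. N2-C7 forms, and N4-C3 forms. These two new bonds link the molecules.

What happens to the bonds already there? N2-N6 drops to a single bond. C7-C3 drops to a single bond. N6-N4 is drawn as a double bond on both sides of the arrow, and the formal charges on N6 and N4 are gone in the drawing of the product. The cyano group and the benzene ring are drawn the same on both sides.

What is new in the product? In `N#Cc1ccc([N:2]2[N:6]=[N:4][C@@H:3]3C[C@@H:7]32)cc1`, a new ring holds the three nitrogens in a row along with C3 and C7, and it shares C3-C7 with the three-membered carbon ring. N2 now bears the benzene ring, N6 and C7. C3 and C7 are now saturated stereocentres, each still bearing its hydrogen.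

B3LYP-D3(BJ)/def2-SVP for energies, geometries and harmonic frequencies alike, ideal gases at 298.15 K and 1 atm each; in this class two molecules meet at the saddle point, and barriers count from the separated molecules. The Gibbs free energy of activation is the electronic barrier plus the changes in zero-point energy and thermal enthalpy, plus the entropy term, which is minus the temperature times the change in entropy. A correction of +12.0 kcal/mol leads from 8.2 kcal/mol in electronic energy to 20.2 kcal/mol in free energy. By itself the entropy term is +11.6 kcal/mol: two molecules that moved freely are one unit at the saddle point, and that motion is now vibration. Over 470 counted reactions of the class: a median of +13.9 kcal/mol, +12.9 kcal/mol to +15.1 kcal/mol for four in five; here it lies under that range. A margin of 1.2 kcal/mol around the electronic barrier plus 13.9 kcal/mol took in at least four in five of these reactions: keep it for a further reaction. Here: 22.1 kcal/mol by the sum, 20.2 kcal/mol by the calculation: 1.9 kcal/mol apart, outside the margin.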